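`C/[CH:2]=[CH:8]\c1cccc(Cl)c1.C[C:3](=[O:9])[O:10][OH:4]>>C[C@@H:2]1[C@H:8](c2cccc(Cl)c2)[O:4]1.C[C:3]([OH:9])=[O:10]`

`C[Si](C)(C)/[CH:8]=[CH:2]\C.C[C:3](=[O:9])[O:10][OH:4]>>C[Si](C)(C)[C@H:8]1[C@@H:2](C)[O:4]1.C[C:3]([OH:9])=[O:10]`

The pair shown is made of two reactions of a single class: from left to right as drawn, an epoxidation of an alkene by a peracid (the Prilezhaev reaction) each time.

Both reactions have the same peracid on the left-hand side and the same acetic acid on the right-hand side. In the peracid, C3 carries a double bond to O9 and a single bond to O10, O10 is joined to O4, and O4 bears H4. The other left-hand partner in each reaction is an alkene with the double bond C2-C8. Each right-hand side holds an epoxide, a three-membered ring, next to the acetic acid. In both the 3-chlorophenyl member and the trimethylsilyl member, the right-hand side has three bonds that the left-hand side lacks: C2-O4 and C8-O4, which close the epoxide ring, and H4-O9, which makes O9 the hydroxyl oxygen of the acid. Two bonds are gone: O4-H4 and O4-O10. C2-C8 drops to a single bond, C3-O9 drops to a single bond, and O10-C3 rises to a double bond. The changed group is a 3-chlorophenyl group in the 3-chlorophenyl member, attached through a ring carbon, and a trimethylsilyl group in the trimethylsilyl member, attached through silicon. On both sides of each reaction it sits directly on C8, an atom whose bonds change: an alkene carbon on the left, an epoxide ring carbon on the right. The chlorine atom lies further off, at the meta position of the benzene ring.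

The four reaction energies are electronic energies, computed for the gas phase; a difference of 1.0 kcal/mol or less is too close to call; above that, the lower reaction energy is the more negative or less positive one; a reaction energy is, for both members, the difference between the separate, relaxed molecules of the two sides, left-hand side subtracted from right-hand side; structures are not part of the comparison: reactants and products are those optimised at B3LYP-D3(BJ)/def2-SVP for both levels. Taken at M06-2X/def2-TZVP, the reaction energy is -54.9 kcal/mol in the 3-chlorophenyl member's case and -51.5 kcal/mol in the trimethylsilyl member's; the 3-chlorophenyl member's reaction energy is the lower of the two, by 3.4 kcal/mol. The 3-chlorophenyl member's reaction energy at ωB97M-V/def2-TZVP amounts to -52.1 kcal/mol, the trimethylsilyl member's to -48.2 kcal/mol; the 3-chlorophenyl member's reaction energy is the lower of the two, by 3.9 kcal/mol. The difference, the trimethylsilyl member's reaction energy less the 3-chlorophenyl member's, is itself a reaction energy: that of a formal exchange, the trimethylsilyl member's reaction run forwards and the 3-chlorophenyl member's run backwards. The 3-chlorophenyl member's reaction energy shifts by +2.8 kcal/mol between M06-2X/def2-TZVP and ωB97M-V/def2-TZVP; the trimethylsilyl member's shifts by +3.3 kcal/mol; the difference was +3.4 kcal/mol and becomes +3.9 kcal/mol: a change of 0.5 kcal/mol. Within the class (570 counted pairs from 412 reactions), by size, reaction energies shift by 3.1 kcal/mol in the median and differences change by 0.1 kcal/mol; eight in ten differences change by no more than 0.4 kcal/mol; for the 315 pairs that can be ranked at M06-2X/def2-TZVP, the ranking at ωB97M-V/def2-TZVP is the same in 292, reversed in none and too close to call in 23; this pair was itself counted. For a pair of the class that was not counted, no correction is applied: the difference at M06-2X/def2-TZVP is taken over at ωB97M-V/def2-TZVP, and eight times out of ten that misses by 0.4 kcal/mol or less; of the 315 ranked pairs the ranking survives in 292; one reaction energy alone shifts by 3.1 kcal/mol in the median, at least double the 0.1 kcal/mol of a difference; the accuracy of either level is not what these counts test. This pair's own difference changes by 0.5 kcal/mol between the two settings, outside the rule's 0.4 kcal/mol; the 3-chlorophenyl member stays the lower member, at M06-2X/def2-TZVP and at ωB97M-V/def2-TZVP.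

How often such an estimate holds was counted on some computed cases of the class; for further cases it may hold less often.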